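`COC[N:8]=[N+:6]=[N-:5].FC(F)(F)C[C:9]#[CH:1]`

In this case the reacting atoms can be placed from the drawing alone. The azide carries a methoxymethyl group on N8, the nitrogen bonded to carbon; N6 stands in the middle of the azide chain, and N5 is its terminal atom. The alkyne is terminal: C1 bears hydrogen, while C9 bears a methylene group, which in turn bears the trifluoromethyl group. The reaction as drawn is `COC[N:8]=[N+:6]=[N-:5].FC(F)(F)C[C:9]#[CH:1]>>COC[n:8]1[n:6][n:5][c:9](CC(F)(F)F)[cH:1]1`. The step drawn here, read from left to right, is a 1,3-dipolar cycloaddition of an azide to an alkyne.

Two bonds form, N8-C1 and N5-C9. The new bond N8-C1 joins the nitrogen with the methoxymethyl group to the carbon with the hydrogen, and the new bond N5-C9 joins the terminal nitrogen to the carbon with the side chain. The product `COCn1cc(CC(F)(F)F)nn1` has a five-membered ring made up of three nitrogens and two carbons. Every atom of the two reactants is still present in it, and the methoxymethyl and methylene groups are now substituents on that ring. The drawing settles these connections. It is silent on the energy of the path, on the place of the transition state and on the sequence of the two new bonds; those belong to the calculation.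

The setting, unless another is named: electronic energy, B3LYP-D3(BJ)/def2-SVP, the gas phase, with a barrier measured from the complex of the two partners. By bond order is meant the Wiberg bond order in the IAO basis, by charge the IAO charge.

The atom pairs to watch along the path are N8 with C1 and N5 with C9. 4% of the way along the stretch of the path in which the bonds change, the electronic energy at B3LYP-D3(BJ)/def2-SVP in the gas phase lies 15.4 kcal/mol above the complex of the two partners; N8-C1 measures 2.44 Å (bond order 0.08), N5-C9 measures 2.54 Å (0.07).

Where does the transition state lie? The transition state comes at 31% of the stretch of the path in which the bonds change. The climb to it comes out as a barrier of 20.7 kcal/mol at B3LYP-D3(BJ)/def2-SVP in the gas phase, in electronic energy, above the complex of the two partners. Beside that figure stands a barrier of 23.3 kcal/mol at ωB97M-V/def2-TZVP//B3LYP-D3(BJ)/def2-SVP in the gas phase, in electronic energy, above the complex of the two partners. How far have the forming bonds N8-C1 and N5-C9 come at that point? At the transition state the two forming bonds stand, on average, at 22% of their change in bond order; under 40% counts as early and over 60% as late, so it is early; the per cent of the stretch measures something else, the place on the way. Does either of the two stand ahead of the other at the transition state? At the transition state, N8-C1 and N5-C9 are about equally far along.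

Beyond the transition state, N8, C1, N5 and C9 remain the atoms to look at. 51% of the way along the stretch of the path in which the bonds change, the electronic energy at B3LYP-D3(BJ)/def2-SVP in the gas phase lies 14.2 kcal/mol above the complex of the two partners; N8-C1 measures 1.95 Å (bond order 0.57), N5-C9 measures 1.97 Å (0.58). At 51% of that stretch the path is not yet at its end: the energy there lies 81.2 kcal/mol above the minimum at the product end of the path. The step as a whole comes with a -67.0 kcal/mol reaction energy at B3LYP-D3(BJ)/def2-SVP in the gas phase, in electronic energy, between the minima at the two ends of the path.

Do N8-C1 and N5-C9 change together along the path, or one after the other? Along the path N8-C1 and N5-C9 change together. N8-C1 is half changed at 55% of the stretch of the path in which the bonds change, and N5-C9 is half changed at 56% of that stretch.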